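Two bonds have to be made in `C[CH:7]=[N+:9]=[N-:8].Fc1c(F)c(F)c(C[C:6]#[CH:2])c(F)c1F>>C[C@@H:7]1[N:9]=[N:8][C:6](Cc2c(F)c(F)c(F)c(F)c2F)=[CH:2]1`: C7-C2 and N8-C6. Neither is present on the left of the arrow. C7 is the carbon of the diazo unit that bears the methyl group and one hydrogen, N9 is the central nitrogen, and N8 is the terminal one. C2 and C6 are the two carbons of the triple bond: C2 carries the hydrogen, and C6 carries the methylene group that leads on to the pentafluorophenyl ring. No bond is drawn as lost outright. C7-N9 drops to a single bond, and C2-C6, drawn triple on the left, stands double on the right. As drawn, from left to right, this step is a 1,3-dipolar cycloaddition of a diazo compound to an alkyne.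

The right-hand structure holds a ring of five atoms. In that ring C7 is joined to N9 and C2, C6 is joined to N8 and C2, and the methyl group and the fluorinated benzyl unit stay where they were, on C7 and C6. What stays open is how the path runs from these structures to that ring: where its transition state lies and how high it stands.

For the two forming bonds, bond orders are Wiberg bond orders in the IAO basis. For the energies, the level is B3LYP-D3(BJ)/def2-SVP in the gas phase, the energies are given in electronic energy and a barrier is counted from the complex of the two partners, unless something else is named. The atoms to look at are C7 and C2 on one side, N8 and C6 on the other. The point at 25% of the stretch of the path in which the bonds change has an electronic energy at B3LYP-D3(BJ)/def2-SVP in the gas phase of 13.6 kcal/mol above the complex of the two partners, with 2.29 Å for C7-C2 (bond order 0.25), 2.42 Å for N8-C6 (0.18).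

Where does the transition state lie? The transition state lies at 29% of the stretch of the path in which the bonds change. How high is the barrier there? The calculation gives a 13.9 kcal/mol barrier at B3LYP-D3(BJ)/def2-SVP in the gas phase, in electronic energy, above the complex of the two partners, and, beside it, a 16.0 kcal/mol barrier at ωB97M-V/def2-TZVP//B3LYP-D3(BJ)/def2-SVP in the gas phase, in electronic energy, above the complex of the two partners. How far have the forming bonds come at the transition state? Early or late is judged here by the bond orders: on average the two forming bonds have come 24% of their way at the transition state (early under 40%, late over 60%), which makes it early; the place on the way, in per cent of the stretch, is a second measure. Along the path the bonds change in one stage.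

What do C7-C2 and N8-C6 look like near the close of the stretch in which they change? The point at 96% of the stretch of the path in which the bonds change has an electronic energy at B3LYP-D3(BJ)/def2-SVP in the gas phase of 41.5 kcal/mol below the complex of the two partners, with 1.53 Å for C7-C2 (bond order 1.00), 1.60 Å for N8-C6 (0.95). The point at 96% of that stretch is not the path's end: its energy stands 12.5 kcal/mol above the minimum at the product end of the path. The whole step comes out with a -54.0 kcal/mol reaction energy at B3LYP-D3(BJ)/def2-SVP in the gas phase, in electronic energy, between the minima at the two ends of the path.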